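Question: for the step `C1(N(CCN1C)c1ccc(cc1)S(O[c:8]1ccc(Cl)[cH:7][cH:3]1)(=O)=O)=O.[CH3:2]>>N1(CCN(C1=O)C)c1ccc(S(=O)(O[C:8]2C=CC(Cl)=[CH:7][C@H:3]2[CH3:2])=O)cc1`, how high does the barrier lie, and how long is C3-C2 at the saddle point?

The forecaster saw the structures, the bonds that change, the level, the medium and what was asked; it saw no number of the calculation. The drawn structures offer this much. C8 bears the oxygen of the sulfonate group, C3 is its ring neighbour, and C7 stands between C3 and the chlorine-bearing carbon. C3-C2 is the new bond, and in the product as drawn C8-C3 and C3-C7 each drop to a single bond. The step is an attack of a small carbon radical at a ring carbon of a six-membered aromatic ring.

The forecaster reasoned that a new carbon-carbon sigma bond would be gained at the cost of the ring's aromatic character. It judged that the sulfonate oxygen should be inductively withdrawing and that the methyl radical should be slightly nucleophilic. It concluded that the ring should be marginally more receptive than benzene. The forecaster thought the chlorine would add a small further polar effect. It expected the oxygen and the chlorine to offer slight help to the spin in the adduct, probably mistakenly for the chlorine, which sits meta to C3 on a carbon that carries little of the spin. These effects were expected to lower the barrier slightly or roughly cancel. Zero-point changes should add a little. The forecaster argued that the loss of translational and rotational entropy on joining two species would add far the greatest share, with floppy methyl motions recovering some of it. It pictured a free energy barrier almost entirely entropic in origin. The forecaster expected an early transition state, so the forming bond should stay long, beyond a normal single bond.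

As for the calculation, barriers start from the separate molecules, in gas-phase free energy (low modes treated after Grimme, at 298 K and 1 atm). Behind both energies and geometries stands a neural network potential, OrbMol v2.

This step has an 18.4 kcal/mol barrier. The blind guess of 18.5 kcal/mol for the barrier turned out 0.1 kcal/mol too high. It also comes with a -4.8 kcal/mol reaction energy, between the separated, relaxed molecules of the two sides. The path was traced from a single starting conformer.

Now the geometry. The ring of the substrate has C8-C3 measuring 1.38 Å at the path's reactant end and C3-C7 measuring 1.39 Å at the start of the path. The transition state shows C8-C3 measuring 1.41 Å at the saddle point and C3-C7 measuring 1.41 Å in the transition state. The product has a C8-C3 separation of 1.49 Å in the path's last minimum and C3-C7 measuring 1.50 Å at the path's end.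

For the new bond, the product has a C3-C2 length of 1.54 Å at the path's product end. The transition state has C3-C2 measuring 2.19 Å at the transition state. The guess of 2.31 Å for C3-C2 lay 0.12 Å too long. The potential aims to copy ωB97M-V in def2-TZVPD. The energy of the separated reactants was raised by four tenths of a kcal/mol, a shift fitted to DFT on similar steps.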